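`[CH:9]#[N+:7][O-:6].C1C[C:1](=[O:3])C1>>C1C[C:1]2(C1)[O:6][N:7]=[CH:9][O:3]2`

`FC(F)(F)[C:9]#[N+:7][O-:6].C1C[C:1](=[O:3])C1>>FC(F)(F)[C:9]1=[N:7][O:6][C:1]2(CCC2)[O:3]1`

Read from left to right, both reactions drawn here are of one class: each is a 1,3-dipolar cycloaddition of a nitrile oxide to a carbonyl group.

The single change between the two structures is the group on C9: a hydrogen atom in the hydrogen member, a trifluoromethyl group in the trifluoromethyl member. C9 is the carbon end of the nitrile oxide, a chain of C9, N7 and O6 in which C9 is triple-bonded to N7, N7 bears a formal positive charge and O6 a formal negative charge. The partner in both reactions is cyclobutanone, a four-membered carbon ring in which C1 carries the oxygen O3 through a double bond. In both members two new bonds form: C9-O3 joins the carbon end of the dipole to the carbonyl oxygen, and O6-C1 joins the oxygen end of the dipole to the carbonyl carbon. No bond is drawn as breaking outright. C9-N7 drops to a double bond, and O3-C1 drops to a single bond. The varied group sits directly on C9, a reacting atom and one end of a new bond. Each product is a spiro compound: C1 is shared by the intact four-membered ring and a new five-membered ring of C1, O6, N7, C9 and O3. The formal charges of the nitrile oxide are gone from the product.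

Both members' barriers are counted from the separated molecules; which barrier is the lower is said only for gaps over 1.0 kcal/mol; no structure is optimised anew for either level: the geometries are those of B3LYP-D3(BJ)/def2-SVP; electronic energy and the gas phase hold for every barrier here.

The barriers at B3LYP-D3(BJ)/def2-SVP are 14.4 kcal/mol for the hydrogen member and 12.9 kcal/mol for the trifluoromethyl member, a gap of 1.5 kcal/mol with the trifluoromethyl member as the lower.

At B3LYP-D3(BJ)/def2-TZVP one finds a barrier of 16.8 kcal/mol for the hydrogen member and of 15.8 kcal/mol for the trifluoromethyl member: the two lie 1.0 kcal/mol apart, too close to call.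

From B3LYP-D3(BJ)/def2-SVP to B3LYP-D3(BJ)/def2-TZVP the hydrogen member's barrier moves by +2.4 kcal/mol and the trifluoromethyl member's by +2.9 kcal/mol; taken as the trifluoromethyl member's barrier less the hydrogen member's, the gap is -1.5 kcal/mol at B3LYP-D3(BJ)/def2-SVP and -1.0 kcal/mol at B3LYP-D3(BJ)/def2-TZVP, a move of 0.5 kcal/mol.

With 38 pairs of 39 reactions of this class counted, the same change of level moves a barrier by 2.5 kcal/mol in the median and a pair's gap by 0.3 kcal/mol, sizes without sign; eight of ten gaps move by 0.7 kcal/mol or less; of the 33 pairs whose gap is called at B3LYP-D3(BJ)/def2-SVP, the order is kept at B3LYP-D3(BJ)/def2-TZVP by 29, turned round by none and too close to call for 4; this pair is one of those counted.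

For a further pair of this class, the gap at B3LYP-D3(BJ)/def2-TZVP is estimated as the gap at B3LYP-D3(BJ)/def2-SVP, plus or minus 0.7 kcal/mol in eight cases of ten; a single barrier is another matter: its median move, 2.5 kcal/mol, is at least twice the gap's, 0.3 kcal/mol; these numbers leave aside how near either level comes to the truth.

With 0.5 kcal/mol, the move of this pair's gap lies within the 0.7 kcal/mol that eight of ten keep; the trifluoromethyl member has the lower barrier at B3LYP-D3(BJ)/def2-SVP; at B3LYP-D3(BJ)/def2-TZVP the two are too close to call.

How often such an estimate holds was counted on some computed cases of the class; for further cases it may hold less often.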